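`C=[C:6](O)[CH:8](C)[N:3]=[CH2:9]`

Notes to self: a chain of two computed steps, worked forward from the drawings.

In step 1 C6-H9 forms and C9-H9 and C8-C6 break. What that leaves behind is two molecules where there was one. The starting molecule is `C=NC(C)C(=C)O`, with labels `C[CH:8]([N:3]=[CH2:9])[C:6](O)=[CH2:7]`. Reading it off: C8 carries a methyl group, a hydrogen, N3 and C6. N3 is double-bonded to C9, a methylene carbon, and H9 is one of the two hydrogens on it. C6 carries the hydroxyl group and a double bond to the methylene carbon C7. C8-C6 is the one link between the imine part and the enol part, and with that bond broken the drawing is two molecules. On the product side the former H9 is found on C6, in the place where the bond to C8 used to be.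

The nitrogen fragment is `[CH-]=[N+]=CC`, labelled `C[CH:8]=[N+:3]=[CH-:9]`. C8-N3 rises to a double bond. N3 is now drawn with a double bond on either side and a formal positive charge, and C9, left with one hydrogen, has the formal negative charge. The other fragment is `C=CO`, labelled `O[CH:6]=[CH2:7]`, a plain enol: C6 with its hydroxyl group and the former H9, double-bonded to C7.

What does this fragmentation cost? A barrier counts from the side before its step, each molecule optimised on its own; all energies are electronic energies, without zero-point or thermal corrections, at B3LYP-D3/TZVP in the gas phase. The energies are the RGD1 data set's own, at B3LYP-D3/TZVP; the set tied each saddle point to its reaction by a trained classifier and reports no path followed from any of them at a DFT level; bond orders and charges are ours, at B3LYP-D3(BJ)/def2-SVP on its geometries. Open question for later: does each saddle point truly belong to the two sides it is paired with? For the climb the calculation finds a barrier of 71.0 kcal/mol for step 1. Between the two sides there is a reaction energy of 47.8 kcal/mol for step 1. The way back then has a reverse barrier of 23.2 kcal/mol for step 1.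

How far has each of the three bonds come in the picture at the saddle point? The optimised structure has C6-H9 at 1.22 Å and C9-H9 at 1.62 Å and C8-C6 at 2.03 Å at the saddle point of step 1. On what the next numbers mean: the charges are IAO charges and the bond orders are of Wiberg's kind, in the IAO basis, at B3LYP-D3(BJ)/def2-SVP on the data set's geometries. For the two bonds that break there is a bond order of 0.30 for C9-H9 at the saddle point of step 1 and a bond order of 0.44 for C8-C6. The forming bond has a bond order of 0.64 for C6-H9, and the carbon-nitrogen bond next to the break shows a bond order of 1.28 for C8-N3.

Before the labels are carried over into the second step, a caution. Which of several like atoms carries a label into the next step is our convention, no finding; otherwise an atom keeps its label throughout.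

In step 2 C7-C9 and C6-C8 form. The reactant side is the pair just made, `[CH-:9]=[N+:3]=[CH:8]C` and `[CH2:7]=[CH:6]O`. Each new bond joins one terminal carbon of the three-atom unit C8, N3, C9 to one carbon of the enol's double bond. C9, the carbon with the formal negative charge, pairs with the methylene carbon C7. C8, the methyl-bearing carbon, pairs with the hydroxyl-bearing C6. Two bonds between two molecules close a ring. The product is `CC1N=CCC1O`, labelled `C[CH:8]1[N:3]=[CH:9][CH2:7][CH:6]1O`. It is a five-membered ring with one nitrogen in it. Round the ring the atoms are C8, N3, C9, C7 and C6. C6-C7 drops to a single bond and C8-N3 drops to a single bond. The formal charges are gone, and the one double bond left in the drawing is between N3 and C9. The methyl group on C8 and the hydroxyl group on C6 are on neighbouring ring carbons, and C6 carries the former H9.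

How high is the barrier to closing the ring? Ring closure comes with a barrier of 8.9 kcal/mol for step 2. Alongside it stands a reaction energy of -60.9 kcal/mol for step 2. Reopening the ring has a reverse barrier of 69.8 kcal/mol for step 2.

Which of the two new bonds has come further at this saddle point? That picture has C7-C9 at 2.34 Å and C6-C8 at 2.48 Å at the saddle point of step 2. The new bonds show a bond order of 0.29 for C7-C9 and a bond order of 0.26 for C6-C8. The enol's double bond has a bond order of 1.60 for C6-C7, and the carbon-nitrogen bond at C8 has a bond order of 1.38 for C8-N3.

Now the two ends of the chain can be set side by side. From the first structure to the last, by the labels: C6-H9 and C7-C9 are there at the end and were not at the start; C9-H9 was there at the start and is not at the end; C8-C6 breaks and forms again on the way.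

Last, the energies laid on one scale. The numbers do not say that a molecule would take this road: the data set holds each step as an entry of its own, and the joining is ours: one entry's product side is the next entry's reactant side, and its energies in the two entries agree within 0.05 kcal/mol. How a height is built, shown on the second saddle point: the products of step 1 lie 47.8 kcal/mol above the starting molecule; step 2's barrier is 8.9 kcal/mol; so its saddle point lies 56.7 kcal/mol above the starting molecule. On the top of the profile: the highest point of this chain is the saddle point of step 1, 71.0 kcal/mol above the starting molecule. On the bottom line: this chain ends 13.1 kcal/mol below the starting molecule. And on the two barriers side by side: step 1 has the largest barrier, 71.0 kcal/mol, which is also the largest rise to any later saddle point: judged by electronic energy, it is the slowest step of this chain.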